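`CC(C)(C(F)(F)F)[C:7]#[CH:3].C[B:5](C)[Cl:1]`

Start with the alkyne. C7 carries a quaternary carbon with two methyl groups and a trifluoromethyl group on it, and the other alkyne carbon, C3, carries only a hydrogen. In the boron partner, B5 holds two methyl groups and the chlorine Cl1. The reaction as drawn is `CC(C)(C(F)(F)F)[C:7]#[CH:3].C[B:5](C)[Cl:1]>>CC(C)(C(F)(F)F)/[C:7](=[CH:3]/[Cl:1])[B:5](C)C`. As drawn, from left to right, this step is a haloboration of an alkyne, boron and the halogen adding to one side over four centres. So C7-B5 and C3-Cl1 are new bonds, B5-Cl1 breaks, and C7-C3 drops to a double bond. The product keeps the groups of both partners: boron stands on C7 with its two methyl groups, and C3 now holds the chlorine and its hydrogen.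

How high is the climb to the saddle point of this step? And when someone quotes that barrier, which number do they mean? What does it become when thermal terms come in, and what when the method changes?

One convention comes next: unless something else is named, an energy here is an electronic energy at ωB97M-V/def2-TZVP on geometries from B3LYP-D3(BJ)/def2-SVP in the gas phase and a barrier is counted from the separated molecules. In bare electronic energy, the calculation gives a 19.5 kcal/mol barrier in electronic energy above the separated molecules at ωB97M-V/def2-TZVP//B3LYP-D3(BJ)/def2-SVP in the gas phase.

The saddle point stays the same from here on, and only the accounting changes. With zero-point energy counted, the step has a 21.0 kcal/mol barrier in electronic energy with zero-point energy above the separated molecules at ωB97M-V/def2-TZVP//B3LYP-D3(BJ)/def2-SVP in the gas phase. As an enthalpy, the same saddle point carries a 20.2 kcal/mol barrier in enthalpy above the separated molecules at ωB97M-V/def2-TZVP//B3LYP-D3(BJ)/def2-SVP in the gas phase. Free energy comes next, and the harmonic treatment puts it at a 34.8 kcal/mol barrier in free energy (harmonic, 1 atm) above the separated molecules at ωB97M-V/def2-TZVP//B3LYP-D3(BJ)/def2-SVP in the gas phase.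

The treatment of low modes after Grimme places each vibration's entropy between that of a harmonic oscillator and that of a free rotor, the softer vibrations lying nearer the rotor, while zero-point energy and enthalpy stay harmonic. Handled this way, the step has a 35.0 kcal/mol barrier in free energy (low modes after Grimme, 1 atm) above the separated molecules at ωB97M-V/def2-TZVP//B3LYP-D3(BJ)/def2-SVP in the gas phase.

The standard state is the remaining choice. The harmonic free energy then stands as a 32.9 kcal/mol barrier in free energy (harmonic, 1 M) above the separated molecules at ωB97M-V/def2-TZVP//B3LYP-D3(BJ)/def2-SVP in the gas phase. With the Grimme treatment, the same choice gives a 33.1 kcal/mol barrier in free energy (low modes after Grimme, 1 M) above the separated molecules at ωB97M-V/def2-TZVP//B3LYP-D3(BJ)/def2-SVP in the gas phase.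

Now keep the geometries and change only the method. The barrier in electronic energy above the separated molecules in the gas phase, always with the saddle point and the minima on both sides as optimised at B3LYP-D3(BJ)/def2-SVP, comes to 16.9 kcal/mol at B3LYP-D3(BJ)/def2-SVP, 17.8 kcal/mol at M06-2X/6-31G(d), 14.0 kcal/mol at PBE0-D3(BJ)/def2-SVP, 20.1 kcal/mol at ωB97X-D/6-311+G(d,p) and 19.5 kcal/mol at ωB97M-V/def2-TZVP. Taking the methods one at a time, set against B3LYP-D3(BJ)/def2-SVP, M06-2X/6-31G(d)//B3LYP-D3(BJ)/def2-SVP moves the barrier, counted from the separated molecules, by 0.9 kcal/mol: the two values count as about the same; both barriers are in electronic energy in the gas phase. Next, set against B3LYP-D3(BJ)/def2-SVP, PBE0-D3(BJ)/def2-SVP//B3LYP-D3(BJ)/def2-SVP lowers the barrier, counted from the separated molecules, by 2.9 kcal/mol; both barriers are in electronic energy in the gas phase. Then, set against B3LYP-D3(BJ)/def2-SVP, ωB97X-D/6-311+G(d,p)//B3LYP-D3(BJ)/def2-SVP raises the barrier, counted from the separated molecules, by 3.2 kcal/mol; both barriers are in electronic energy in the gas phase.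

Where does the step lead, once the chlorine stands on C3?

One value is a reaction energy of -7.9 kcal/mol in electronic energy between the minima at the two ends of the path at B3LYP-D3(BJ)/def2-SVP in the gas phase. The other is a reaction energy of -5.5 kcal/mol in electronic energy between the minima at the two ends of the path at ωB97M-V/def2-TZVP//B3LYP-D3(BJ)/def2-SVP in the gas phase.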